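`Fc1cc(F)c[n:3]c1.C[C@:2]1(C(F)(F)F)[O:9][O:8]1`

The pyridine on the left has an unsubstituted ring nitrogen, N3. The two ring carbons bonded to N3 each carry a hydrogen, and each of the next carbons around the ring carries a fluorine atom. The other molecule is a three-membered ring of one carbon and two oxygens, and its carbon bears a methyl group and a trifluoromethyl group. That carbon is C2, and the oxygens are O8 and O9. The reaction as drawn is `Fc1cc(F)c[n:3]c1.C[C@:2]1(C(F)(F)F)[O:9][O:8]1>>Fc1cc(F)c[n+:3]([O-:9])c1.C[C:2](C(F)(F)F)=[O:8]`. As drawn, from left to right, this step is an oxidation of a pyridine at nitrogen to its N-oxide by a dioxirane. Reading the two sides against each other, N3-O9 forms, while O9-O8 breaks and O9-C2 breaks. O8-C2 rises to a double bond, so the ring opens to a ketone that keeps the methyl and trifluoromethyl groups. On the right, N3 has a formal positive charge and O9 a formal negative one.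

How high is the saddle point that joins these two sides? One geometry of that saddle point can be given an energy at several levels, so how far apart do those energies lie? Throughout, unless something else is named, barriers are counted from the separated molecules and given in electronic energy, in the gas phase, at ωB97M-V/def2-TZVP//B3LYP-D3(BJ)/def2-SVP. This step has a barrier that comes to 16.8 kcal/mol above the separated molecules, in electronic energy at ωB97M-V/def2-TZVP//B3LYP-D3(BJ)/def2-SVP in the gas phase.

Other levels can be applied to the very same structures, with no atom moved. Side by side, the barrier in electronic energy above the separated molecules in the gas phase, always with the saddle point and the minima on both sides as optimised at B3LYP-D3(BJ)/def2-SVP, comes to 5.7 kcal/mol at B3LYP-D3(BJ)/def2-SVP, 11.4 kcal/mol at B3LYP/6-31G(d), 7.5 kcal/mol at B3LYP-D3(BJ)/def2-TZVP, 14.2 kcal/mol at ωB97X-D/def2-SVP and 16.8 kcal/mol at ωB97M-V/def2-TZVP. Each of these figures can also be read as a shift from the level at which the structures were optimised. Against that reference, going from B3LYP-D3(BJ)/def2-SVP to B3LYP/6-31G(d)//B3LYP-D3(BJ)/def2-SVP, in electronic energy in the gas phase, raises the barrier, counted from the separated molecules, by 5.7 kcal/mol. In the same way, going from B3LYP-D3(BJ)/def2-SVP to B3LYP-D3(BJ)/def2-TZVP//B3LYP-D3(BJ)/def2-SVP, in electronic energy in the gas phase, raises the barrier, counted from the separated molecules, by 1.8 kcal/mol. The third comparison runs likewise: going from B3LYP-D3(BJ)/def2-SVP to ωB97X-D/def2-SVP//B3LYP-D3(BJ)/def2-SVP, in electronic energy in the gas phase, raises the barrier, counted from the separated molecules, by 8.5 kcal/mol.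

Where does the path lead on the product side of the saddle point? The step has a reaction energy that comes to -31.1 kcal/mol between the minima at the two ends of the path, in electronic energy at ωB97M-V/def2-TZVP//B3LYP-D3(BJ)/def2-SVP in the gas phase. The same path has a reaction energy that comes to -37.0 kcal/mol between the minima at the two ends of the path, in electronic energy at B3LYP-D3(BJ)/def2-SVP in the gas phase.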